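`CC(=O)OC[C:7]1=[CH:2][C@H:1](C)[S:8](=O)(=O)[CH2:9]1>>CC(=O)OC[C:7](/[CH:2]=[CH:1]/C)=[CH2:9].O=[S:8]=O`

`C[C@@H:1]1[CH:2]=[C:7](Br)[CH2:9][S:8]1(=O)=O>>C/[CH:1]=[CH:2]/[C:7](Br)=[CH2:9].O=[S:8]=O`

Taken from left to right as drawn, the one reaction is a cheletropic loss of sulfur dioxide from a 3-sulfolene to a diene and so is the other.

Apart from the configuration drawn at C1, which does not affect the energies, the single change between the two structures stands on C7: the acetoxymethyl member carries an acetoxymethyl group there, joined through its methylene carbon, and the bromo member carries a bromine atom. The left-hand side of each reaction is one molecule, a five-membered ring. Its ring atoms are C1, C2, C7, C9 and S8; S8 bears two oxygen atoms, C1 bears a methyl group, and a double bond joins C2 and C7. The right-hand side of each reaction is two molecules: sulfur dioxide, built on S8, and an open-chain diene running from C1 through C2 and C7 to C9. In both members C1-S8 breaks and C9-S8 breaks, and the ring opens. C1-C2 rises to a double bond, C7-C9 rises to a double bond, and C2-C7 drops to a single bond. The changed group therefore sits on an atom whose bonds change, on each side of each reaction. On the left-hand side C7 is a ring atom next to C9, which holds the bond to S8; on the right-hand side C7 is an inner atom of the diene, doubly bonded to C9.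

The same structures, those optimised in the gas phase, are used in both media; the level B3LYP-D3(BJ)/def2-SVP and electronic energy are common to the four reaction energies; either member's reaction energy is a difference between the separate, relaxed molecules of the two sides: right-hand side less left-hand side; lower means more negative or less positive, and a lower member is named only where the two differ by more than 1.0 kcal/mol.

In the gas phase the reaction energy of the acetoxymethyl member is 8.8 kcal/mol and that of the bromo member 6.3 kcal/mol: the bromo member is lower in reaction energy by 2.5 kcal/mol.

The acetoxymethyl member has a reaction energy of 10.6 kcal/mol in a conductor-like polarizable continuum model of toluene, the bromo member one of 7.7 kcal/mol: a difference of 2.9 kcal/mol, and the bromo member lies lower.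

The difference, the bromo member's reaction energy less the acetoxymethyl member's, is what a formal exchange would cost or give: the bromo member's reaction forwards together with the acetoxymethyl member's backwards.

Between the gas phase and the conductor-like model of toluene the shifts in reaction energy are +1.8 kcal/mol for the acetoxymethyl member, +1.4 kcal/mol for the bromo member; the difference reads -2.5 kcal/mol in the gas phase and -2.9 kcal/mol in the conductor-like model of toluene and so changes by 0.4 kcal/mol.

The count for this class covers 365 pairs built from 285 reactions: the median sizes are 1.7 kcal/mol for the shift of a reaction energy and 0.2 kcal/mol for the change of a difference; in eight pairs out of ten the change stays at 0.5 kcal/mol or less; 269 pairs can be ranked in the gas phase, and in the conductor-like model of toluene the ranking is unchanged in 262, reversed in none and lost, as too close, in 7; this pair was itself counted.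

If a further pair from the class is to be judged, take the difference as it stands in the gas phase and use that value in the conductor-like model of toluene: eight pairs out of ten stay within 0.5 kcal/mol; in 262 of the 269 ranked pairs the lower member stays the same; the 0.2 kcal/mol of a difference compares with 1.7 kcal/mol for a reaction energy on its own: at least double; what is measured is the change of medium, not the error of the continuum model.

For this pair the rule is off by 0.4 kcal/mol, a miss within the 0.5 kcal/mol that covers eight pairs in ten; in the gas phase as in the conductor-like model of toluene, the lower reaction energy belongs to the bromo member.

How often such an estimate holds was counted on some computed cases of the class; for further cases it may hold less often.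

B3LYP-D3(BJ)/def2-SVP puts the gas-phase reaction energies too low: on the same geometries ωB97M-V/def2-TZVP gives +17.7 kcal/mol for the acetoxymethyl member and +15.2 kcal/mol for the bromo member.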